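Look at what sits on the reacting atoms in the drawing. In `N[O:9][CH3:4]`, O9 carries the methyl carbon C4 and an amino group. In `N/[N:7]=[CH:6]\N`, C6 and N7 share a double bond, and each of them carries an amino group of its own.

Now put the two side by side: `N[O:9][CH3:4].N/[N:7]=[CH:6]\N>>N[N:7]([CH:6](N)[O:9]N)[CH3:4]`. What can you read off? Two bonds form, C4-N7 and O9-C6. C4-O9 breaks, and C6-N7 drops to a single bond. So the methyl carbon C4 has moved from O9 to N7, and O9, still holding its amino group, now sits on C6. At the transition state the reacting atoms form a ring of four atoms: C4, O9, C6 and N7.

What would you expect from these structures alone? Here is what a forecaster expected. The forecaster reasoned that the four-centre ring would cost energy. It also thought that a methyl carbon passing between two heteroatoms would have to go through a trigonal arrangement. It expected the amino groups on N7 and C6 to temper that cost only in part. The forecaster guessed a value for the barrier on these considerations.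

The forecaster reasoned that the lone pair of N7 would attack C4 first. It expected C4-O9 to stretch in response. O9 should close onto C6 only once C4 was on its way to N7. The forecaster concluded that the path would run in two stages through one saddle point. With C4 roughly between the two heteroatoms there, the transition state should lie near the centre of the path.

Now follow the path with the calculation in hand. Two conventions come with it. Barriers are counted from the complex of the two partners; unless something else is named they are given in electronic energy, in the gas phase, at B3LYP-D3(BJ)/def2-SVP. Also, by bond order is meant the Wiberg bond order in the IAO basis.

Look at C4 and its two neighbours, N7 and O9: at 2% of the stretch of the path in which the bonds change the electronic energy at B3LYP-D3(BJ)/def2-SVP in the gas phase is 33.1 kcal/mol above the complex of the two partners, with C4-N7 at 2.70 Å (bond order 0.01), O9-C6 at 2.13 Å (0.07), C4-O9 at 1.48 Å (0.91).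

Where does the transition state lie? The transition state comes at 55% of the stretch of the path in which the bonds change. The blind forecast that the transition state would be central holds: judged by how far the bond changes have come at the transition state, 55% on average (under 40% early, over 60% late), the transition state is central; the per cent of the stretch says where it lies on the way, which is another measure.

How high is that saddle point? The calculation gives a barrier in electronic energy above the complex of the two partners at ωB97M-V/def2-TZVP//B3LYP-D3(BJ)/def2-SVP in the gas phase that comes to 85.7 kcal/mol. Beside it stands a barrier in electronic energy above the complex of the two partners at B3LYP-D3(BJ)/def2-SVP in the gas phase that comes to 82.5 kcal/mol. The blind forecast of 42.0 kcal/mol for the barrier in electronic energy above the complex of the two partners at B3LYP-D3(BJ)/def2-SVP in the gas phase was 40.5 kcal/mol too low.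

Do the bonds change together or one after the other? O9-C6 is half changed at 48% of the stretch of the path in which the bonds change; C4-O9 is half changed at 49% of that stretch; C4-N7 is half changed at 61% of that stretch. On this measure, the guess that O9 would close onto C6 only once C4 was on its way to N7 does not hold: O9-C6 runs ahead of C4-N7. And how do they compare at the saddle point? At the transition state, O9-C6 and C4-O9 are about equally far along, and at the transition state, C4-N7 is less advanced than C4-O9. The blind forecast that the path would run in two stages does not hold: along the path the bonds change in one stage. As for the sequence of C4-N7 and C4-O9, the forecast that C4-N7 would change before C4-O9 along the path has the numbers leaning against it: they put C4-O9 ahead, though not by enough on every measure for a firm call.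

Take the three bonds around C4 and O9 once more: at 75% of the stretch of the path in which the bonds change the electronic energy at B3LYP-D3(BJ)/def2-SVP in the gas phase is 73.0 kcal/mol above the complex of the two partners, with C4-N7 at 2.11 Å (bond order 0.70), O9-C6 at 1.51 Å (0.80), C4-O9 at 2.15 Å (0.15). The point at 75% of that stretch is not the path's end: its energy stands 73.8 kcal/mol above the minimum at the product end of the path. The calculation gives a reaction energy in electronic energy between the minima at the two ends of the path at B3LYP-D3(BJ)/def2-SVP in the gas phase that comes to -0.8 kcal/mol.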